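What the forecaster could see was a pair of drawn structures and the list of bonds that change between them; what it could not see was any energy, any distance or any bond order from the calculation. The reactant is `[H]/N=[CH:4]/[C:3](=O)C[C:5](N)=[O:7]`, an open chain in which the ketone carbon C3 bears the iminomethyl carbon C4 and is joined through a methylene group to the amide carbon C5, whose carbonyl oxygen is O7. The product is `[H]/N=[CH:4]/[C:5]1(N)C[C:3](=O)[O:7]1`, a ring of four atoms made of C5, the methylene carbon, C3 and O7. To get from one to the other, C3-C4 breaks, C5-C4 forms and C3-O7 forms, while C5-O7 drops to a single bond. The iminomethyl group therefore leaves C3 and arrives at C5, and the oxygen of the amide closes onto the carbon that the group has left.

From these structures alone the forecaster reasoned toward three things. It reasoned that a strong carbon-carbon bond would have to be given up to a large extent before the new bonds could repay the cost. The forecaster judged that the ring product should lie above the open chain in energy. The forecaster concluded that the transition state would look more like the product than like the reactant, that is, late. For the geometry, it expected the departing carbon-carbon bond to be stretched well beyond a normal single bond, and it expected the arriving one to be still long but developing, with the breaking bond the longer of the two. For the barrier, the forecaster argued that a reorganisation of several bonds at once through a small ring, with no catalyst and no proton relay to help, should be very costly, and it committed to a correspondingly high value.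

The geometry is the natural place to begin, and the reacting atoms C3, C4, C5 and O7 form a ring of four atoms at the transition state. In the optimised reactant the bond that must go is an ordinary single bond, with C3-C4 at 1.51 Å at the reactant end of the path. The saddle point has C3-C4 at 2.15 Å at the transition state. On this distance, the forecast of 2.15 Å for C3-C4 came out exactly right, which counts as a hit. The bond that receives the migrating carbon appears in the same structure, which shows C5-C4 at 2.04 Å. The forecast of 2.05 Å for C5-C4 came out 0.01 Å too long, which counts as a hit. The ring closure through oxygen completes the picture, with C3-O7 at 1.83 Å, against C3-O7 at 1.37 Å at the product end of the path. The stationary point carries a single imaginary frequency of 791i cm-1, and within that mode C5-C4 makes up 46% of the stretching of the three forming and breaking bonds in the imaginary mode.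

Distances say where the atoms are; how far each bond has changed is a separate question. For what follows, the bond orders are of Wiberg's kind, in the IAO basis and the charges are IAO charges, at B3LYP-D3(BJ)/def2-SVP. For the departing bond, C3-C4 has made 73% of its change in bond order at the transition state. Of the two new bonds, C5-C4 has made 38% of its change in bond order, and C3-O7 has made 41% of its change in bond order. The calculation adds that at the transition state, C3-O7 is less advanced than C3-C4, and that along the path C5-C4 and C3-O7 change together. Across the set, on average the three forming and breaking bonds stand at 51% of their change in bond order at the transition state. Regarding the position of the saddle point along the path, the blind forecast that the transition state would be late does not hold: this is a central transition state.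

The charges on the migrating carbon and on the carbon it leaves can be followed in the same way. C4 carries a charge of 0.02 e on C4 at the reactant end of the path and then a charge of -0.13 e on C4 at the transition state. For C3 the computed values are a charge of 0.36 e on C3 at the reactant end of the path and a charge of 0.50 e on C3 at the transition state.

There remain the energies, and their convention has to be fixed beforehand: the level is ωB97M-V/def2-TZVP//B3LYP-D3(BJ)/def2-SVP in the gas phase and the energies are given in electronic energy, unless something else is named; a barrier is counted from the minimum at the reactant end of the path. Between the open chain and the ring the calculation finds a reaction energy in electronic energy between the minima at the two ends of the path at ωB97M-V/def2-TZVP//B3LYP-D3(BJ)/def2-SVP in the gas phase that comes to 13.9 kcal/mol. According to the computed path, the path has a single stage. The climb to its one saddle point is a barrier in electronic energy above the minimum at the reactant end of the path at ωB97M-V/def2-TZVP//B3LYP-D3(BJ)/def2-SVP in the gas phase that comes to 92.7 kcal/mol. Here the blind forecast of 60.0 kcal/mol for the barrier in electronic energy above the minimum at the reactant end of the path at ωB97M-V/def2-TZVP//B3LYP-D3(BJ)/def2-SVP in the gas phase came out 32.7 kcal/mol too low.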